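How far along its path does the saddle point of this step lie, and does it go with its class: `Fc1ccccc1[C@@H:8]([CH:4]=[CH2:9])[O:7][C:1]#[N:6]>>Fc1ccccc1/[CH:8]=[CH:4]\[CH2:9][N:6]=[C:1]=[O:7]`?

The bonds that have to be made and broken are these: N6-C9 has to form and O7-C8 has to break. The step drawn here, read from left to right, is a [3,3]-sigmatropic rearrangement of an allylic cyanate or thiocyanate to an isocyanate or isothiocyanate.

Now let us read the two structures slowly, atom by atom. On the left stands the allylic cyanate. Its carbon C8 is a stereocentre with four different groups: a hydrogen, a fluorophenyl ring, the vinyl group made of C4 and C9, and the oxygen O7. That oxygen bears the cyano group, in which C1 is triply bonded to N6. Trace the connections and you get a chain of six atoms: N6, C1, O7, C8, C4, C9. The nitrogen N6 stands at one end and the terminal methylene carbon C9 at the other.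

On the right stands the isocyanate. C9 is still a methylene carbon, now bonded to C4 and to N6. N6 is double-bonded to C1, and C1 is double-bonded to O7, which is now a terminal oxygen. C8 has kept its hydrogen and its ring, and it is no longer a stereocentre.

Beyond the one bond that forms and the one that breaks, four bonds change their order. C1-O7 rises to a double bond, and C8-C4 rises to a double bond. N6-C1 goes from a triple to a double bond, and C4-C9 drops to a single bond. The new double bond is drawn with the ring on C8 and C9 on C4 on the same side.

What does the step carry at its reacting atoms? C1, N6 and O7 bear no further group, C4 bears one hydrogen, and C9 bears two. The one substituent of any size is the six-membered aromatic ring on C8, and the fluorine sits on the ring carbon next to the one joined to C8. At the saddle point the reacting atoms form a ring of six atoms: N6, C1, O7, C8, C4 and C9.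

How far a bond has come means the share that it has made of its change in Wiberg bond order between the path's two ends; energies are electronic, at B3LYP-D3(BJ)/def2-SVP, in the gas phase, counted from the minimum at the reactant end of the path. The step has a barrier of 13.3 kcal/mol and a reaction energy of -33.2 kcal/mol. The saddle point in numbers: N6-C9 2.60 Å (bond order 0.13) and O7-C8 2.05 Å (bond order 0.32). At the saddle point the two forming and breaking bonds have come 37% of their way on the mean; its class, 162 steps computed alike, has a median of 38%, with eight of ten from 34% to 41%: this step lies inside that span. Of these steps the half with a reaction energy of -29.8 kcal/mol or under has its saddle points at a median of 36%, the other half at 40%: in this class the bonds have come less far at the saddle points of the more downhill steps; this step is of the more downhill half. Beside two other classes computed alike, from the most downhill on, each with its median reaction energy and the median of how far the bonds have come at its saddle points: 145 steps of the kind a 1,3-dipolar cycloaddition of an azide to an alkyne: -66.6 kcal/mol, 22%; this step's own class, 162 steps: -29.8 kcal/mol, 38%; 509 steps of the kind a Cope rearrangement: -2.0 kcal/mol, 49%.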